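The forecaster could see the drawn structures, the list of bonds that change, the level and the medium; it could see no number of the calculation. The reaction as drawn is `N[N:3]([NH2:4])[CH3:5].CC[CH:2]=[O:7]>>CC[CH:2]([OH:7])[CH3:5].[H]/[N:4]=[N:3]/N`. Partner A is `[CH3:5][N:3](N)[NH2:4]`, which bears N3, N4, C5 and H4, and partner B is `CC[CH:2]=[O:7]`, which bears C2 and O7.

What can be read from the drawing alone? In partner A, N3 carries an amino group, the methyl carbon C5 and N4, and N4 carries H4 and one further hydrogen. In partner B, C2 is the carbonyl carbon, bonded to O7 and to an ethyl group and carrying one hydrogen. On the other side of the arrow, C2 carries the methyl group and O7 carries the former H4. C2-C5 and O7-H4 form, while C5-N3 and N4-H4 break. N3-N4 rises to a double bond and C2-O7 drops to a single bond. The reacting atoms C2, C5, N3, N4, H4 and O7 form a ring of six atoms at the transition state.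

What could be reasoned from so little? The forecaster pictured a group transfer of the ene type, with an alkyl carbon migrating where a hydrogen usually would; the name ene is mistaken, since partner A has no π bond and the step is a double group transfer. The forecaster reasoned that a hydrogen would cross such a ring easily, because its single orbital could bridge two centres at little cost. It argued that a methyl carbon would have to pass through a bridged geometry with two long partial bonds at once, and that it could reach only poor overlap in the bent arrangement of the ring. The forecaster concluded that shifts of this kind would be expensive and that the barrier would stand above that of a hydrogen ene transfer. It expected the new nitrogen-nitrogen double bond to keep the barrier from climbing further. It judged that making and breaking at C5 would be partial and comparable, with the carbon roughly midway between its two partners. The forecaster concluded that the transition state would be central. It expected C2-C5 to be somewhat longer than C5-N3, since a carbon-carbon bond should be longer at equilibrium and still only partly formed. It pictured C5-N3 as partly broken.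

Each of these claims needs a number, and each number needs its terms fixed. Energies are given in electronic energy at ωB97M-V/def2-TZVP//B3LYP-D3(BJ)/def2-SVP in the gas phase, unless something else is named, and a barrier is counted from the separated molecules. The whole step comes with a -13.6 kcal/mol reaction energy in electronic energy between the separate, relaxed molecules of the two sides at ωB97M-V/def2-TZVP//B3LYP-D3(BJ)/def2-SVP in the gas phase. How high is the climb between its two ends? With the saddle point and the minima on both sides kept as optimised at B3LYP-D3(BJ)/def2-SVP, the barrier in electronic energy above the separated molecules in the gas phase comes to 48.5 kcal/mol at B3LYP-D3(BJ)/def2-SVP, 62.6 kcal/mol at M06-2X/def2-TZVP and 62.3 kcal/mol at ωB97M-V/def2-TZVP. The blind forecast of 44.0 kcal/mol for the barrier in electronic energy above the separated molecules at ωB97M-V/def2-TZVP//B3LYP-D3(BJ)/def2-SVP in the gas phase lies 18.3 kcal/mol under the calculated value.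

Is the structure at the top a true saddle point, and what moves in it? The optimised structure has a single imaginary frequency of 366i cm-1. Of the stretching of the four forming and breaking bonds in the imaginary mode, C2-C5 makes up 52%, and of the stretching of the four forming and breaking bonds in the imaginary mode, C5-N3 makes up 33%.

Next come the distances around the methyl carbon, one bond at a time. The calculation has C2-C5 measuring 2.41 Å at the transition state, and C2-C5 measuring 1.53 Å at the product end of the path. The blind forecast of 2.12 Å for C2-C5 at the transition state is 0.29 Å shorter than the calculated value. On the nitrogen side of that carbon, the path has C5-N3 measuring 1.45 Å at the reactant end of the path and C5-N3 measuring 2.31 Å at the transition state. The forecast of 2.05 Å for C5-N3 is 0.26 Å shorter than the calculated value.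

The two bonds of the hydrogen need the same check. On the nitrogen side stand N4-H4 measuring 1.02 Å at the reactant end of the path and N4-H4 measuring 1.04 Å at the transition state. On the oxygen side stand O7-H4 measuring 1.79 Å and O7-H4 measuring 0.99 Å at the product end of the path.

Distances alone cannot say which way electrons travel or how far a bond has come, so a measure has to be named. By bond order is meant the Wiberg bond order in the IAO basis, by charge the IAO charge, at B3LYP-D3(BJ)/def2-SVP. The frontier orbitals speak to the direction: the gap from the HOMO of partner A to the LUMO of partner B at B3LYP-D3(BJ)/def2-SVP, 5.5 eV, is smaller than the gap from the HOMO of partner B to the LUMO of partner A at B3LYP-D3(BJ)/def2-SVP, 8.1 eV. The charges on the two molecules speak to it as well: partner A has given up 0.20 e of charge at the transition state, and partner B has taken up 0.20 e of charge at the transition state. The atom in transit has -0.28 e on C5 at the reactant end of the path and -0.58 e on C5 at the transition state. The atom that receives the hydrogen has -0.38 e on O7 at the reactant end of the path and -0.51 e on O7 at the transition state.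

How many stages does the change take? Along the path the bonds change in one stage.

What remains is the position of the saddle point along that path, and that needs the bonds one by one. The bond order of N4-H4 at the transition state, 0.81, is larger than that of C5-N3, 0.35, and the bond order of O7-H4 at the transition state, 0.08, is smaller than that of C2-C5, 0.34. C5-N3 stands at 65% of its change in bond order at the transition state, and C2-C5 stands at 33% of its change in bond order. Though the carbon does sit roughly midway, breaking at C5 runs ahead of making, where the forecaster expected the two to be comparable. N4-H4 stands at 11% of its change in bond order, and O7-H4 stands at 8% of its change in bond order. The four forming and breaking bonds have made 29% of their change in bond order on average. The blind forecast that the transition state would be central does not hold: this is an early transition state.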